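`CC(C)C[C:2](=[O:6])[CH:4]=[C:9]=[O:5].C[CH:10]=[O:1]`

Reading the drawing group by group: C2 carries an isobutyl group and C4 a hydrogen, while the aldehyde carbon C10 carries a methyl group and a hydrogen. C9 has no substituent beyond O5 and C4. The step as drawn: `CC(C)C[C:2](=[O:6])[CH:4]=[C:9]=[O:5].C[CH:10]=[O:1]>>CC(C)C[C:2]1=[CH:4][C:9](=[O:5])[O:1][C@@H:10](C)[O:6]1`. The step drawn here, read from left to right, is a [4+2] cycloaddition of an alpha-oxoketene with a carbonyl compound to a 1,3-dioxin-4-one. On the left stand two molecules. `CC(C)C[C:2](=[O:6])[CH:4]=[C:9]=[O:5]` is the ketene, an open chain in which O6 is double-bonded to C2, C2 is single-bonded to C4, C4 is double-bonded to C9 and C9 is double-bonded to O5. `C[CH:10]=[O:1]` is acetaldehyde, with its carbonyl group between C10 and O1. On the right stands one molecule, `CC(C)C[C:2]1=[CH:4][C:9](=[O:5])[O:1][C@@H:10](C)[O:6]1`, with a six-membered ring that holds two oxygens. The new bonds are O6-C10 and C9-O1. No pair of atoms loses its bond altogether: O6-C2 drops to a single bond, C4-C9 drops to a single bond, C10-O1 drops to a single bond, and C2-C4 rises to a double bond. C10, bonded to O1, O6, a methyl group and a hydrogen, is a stereocentre as drawn. C9, bonded to O1 and O5, is the ester carbon of the ring. By reaction energy is meant the difference between the separate, relaxed molecules of the two sides; the geometries come from B3LYP-D3(BJ)/def2-SVP and stay the same at both levels; electronic energies in the gas phase are used throughout. From M06-2X/def2-TZVP to ωB97M-V/def2-TZVP this step's reaction energy goes from -34.5 kcal/mol to -33.0 kcal/mol; the shift is +1.5 kcal/mol. Over 473 counted steps of this class, the median shift is +1.9 kcal/mol, with eight of ten between +1.2 kcal/mol and +2.5 kcal/mol; this step is among those counted and lies inside that span. On a further step of the class, the estimate of the reaction energy at ωB97M-V/def2-TZVP is the value at M06-2X/def2-TZVP plus 1.9 kcal/mol, usually to within 0.7 kcal/mol (how far the span above reaches from its median); it is the shift's spread that the margin measures: how near either level comes to the true value is another matter. For this step the rule yields -34.5 kcal/mol plus 1.9 kcal/mol, that is -32.6 kcal/mol; at ωB97M-V/def2-TZVP the calculation gives -33.0 kcal/mol; 0.4 kcal/mol apart, inside the margin.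

How often such an estimate holds was counted on some computed cases of the class; for further cases it may hold less often.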